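`O=CC[N:5]1CCCC1.COC(=O)[CH2:4][Br:6]`

Start with what the drawing alone can vouch for. The amine is a saturated ring of five atoms. Its nitrogen, N5, is bonded to two ring carbons and to a two-carbon chain that ends in an aldehyde group. C4 is a methylene carbon with two neighbours that matter: the ester group on one side and Br6 on the other. The step as drawn is `O=CC[N:5]1CCCC1.COC(=O)[CH2:4][Br:6]>>COC(=O)[CH2:4][N+:5]1(CC=O)CCCC1.[Br-:6]`. N5-C4 forms and C4-Br6 breaks. On the right-hand side N5 carries a positive formal charge, and Br6 stands alone as bromide. The step drawn here, read from left to right, is a Menshutkin reaction (an amine with an alkyl halide).

What could anyone claim from these structures and nothing else? The forecaster reasoned that N5 would attack C4 and displace Br6 through a single transition state with no intermediate, so that the path would run in one stage. It reasoned that the ester group would activate C4 and that bromide would leave readily. It thought the aldehyde on the side chain should dampen N5 slightly. The forecaster inferred a value for the barrier from these influences. The forecaster expected N5-C4 to lead and C4-Br6 to lag. The forecaster reasoned that the activated carbon and a medium easing charge separation would put the transition state near the middle of the path.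

Now to the calculation. Throughout, energies are given in electronic energy at B3LYP-D3(BJ)/ma-def2-SVP (with p functions on hydrogen) in a conductor-like polarizable continuum model of acetonitrile, unless something else is named, and a barrier is counted from the complex of the two partners; the geometries were optimised in that medium too. By bond order is meant the Wiberg bond order in the IAO basis, by charge the IAO charge.

What do N5-C4 and C4-Br6 look like partway up the climb? 23% into the stretch of the path in which the bonds change, the electronic energy at B3LYP-D3(BJ)/ma-def2-SVP (with p functions on hydrogen) in a conductor-like polarizable continuum model of acetonitrile stands at 6.6 kcal/mol above the complex of the two partners; N5-C4 is 2.44 Å long (bond order 0.16), C4-Br6 is 2.24 Å long (0.71).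

Where, then, is the transition state? The transition state comes at 41% of the stretch of the path in which the bonds change. The blind forecast that the transition state would be central holds: judged by how far the bond changes have come, the transition state is central.

How high does that crest stand? The calculation finds a barrier of 8.9 kcal/mol in electronic energy above the complex of the two partners at B3LYP-D3(BJ)/ma-def2-SVP (with p functions on hydrogen) in a conductor-like polarizable continuum model of acetonitrile. Beside it stands a barrier of 15.0 kcal/mol in electronic energy above the complex of the two partners at ωB97M-V/def2-TZVP//B3LYP-D3(BJ)/ma-def2-SVP (with p functions on hydrogen) in a conductor-like polarizable continuum model of acetonitrile. The blind forecast of 15.0 kcal/mol for the barrier in electronic energy above the complex of the two partners at B3LYP-D3(BJ)/ma-def2-SVP (with p functions on hydrogen) in a conductor-like polarizable continuum model of acetonitrile lies 6.1 kcal/mol over the calculated value.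

What remains of C4-Br6 beyond the crest, and how firm is N5-C4 by then? 95% into the stretch of the path in which the bonds change, the electronic energy at B3LYP-D3(BJ)/ma-def2-SVP (with p functions on hydrogen) in a conductor-like polarizable continuum model of acetonitrile stands at 10.2 kcal/mol below the complex of the two partners; N5-C4 is 1.65 Å long (bond order 0.84), C4-Br6 is 2.90 Å long (0.06).

The point at 95% of that stretch is not the path's end: its energy stands 11.2 kcal/mol above the minimum at the product end of the path. The calculation arrives at a reaction energy in electronic energy between the minima at the two ends of the path at B3LYP-D3(BJ)/ma-def2-SVP (with p functions on hydrogen) in a conductor-like polarizable continuum model of acetonitrile that comes to -21.4 kcal/mol.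

How many stages does the path run in? The blind forecast that the path would run in one stage holds: along the path the bonds change in one stage.

Now the sequence of N5-C4 and C4-Br6. The forecast that N5-C4 would change before C4-Br6 along the path has the printed bond orders leaning against it: they put C4-Br6 ahead, though not by enough on every measure for a firm call.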